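How high is the barrier of this step, and how far does that number depend on the level of theory?

Start with the ring of the reacting atoms in `CS(=O)(=O)[N:8]=[N+:5]=[N-:4].CC[C:9](C=O)=[CH2:2]>>CC[C@:9]1(C=O)[N:4]=[N:5][N:8](S(C)(=O)=O)[CH2:2]1`: at the saddle point, N8, N5, N4, C9 and C2 make a ring of five atoms. As drawn, from left to right, this step is a 1,3-dipolar cycloaddition of an azide to an alkene.

Now read the two partners. N8 bears the methylsulfonyl group, and N4 stands at the other end of the nitrogen chain, with N5 between them. C2 is the methylene end of the double bond, and C9 bears the ethyl group and the aldehyde group. Two bonds form: N8-C2 and N4-C9. C2-C9 drops to a single bond, and so does N8-N5. The saddle point is s-cis: the non-reacting carbonyl group on C9 has its oxygen on the same side of its bond to C9 as the double bond C2-C9.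

In the calculation, the saddle point and the minima on both sides were optimised at B3LYP-D3(BJ)/def2-SVP, in gas phase. Every other level below is a single point on those geometries.

Several things are open. How high is the barrier at the geometry's own level? What does each of the other levels give? What reaction energy comes with each level? And how far does each barrier lie from the first one?

Let us fix the convention: unless something else is named, barriers are counted from the separated molecules and given in electronic energy, in the gas phase, at B3LYP-D3(BJ)/def2-SVP. The geometry's own level gives the step a barrier of 11.2 kcal/mol above the separated molecules, in electronic energy at B3LYP-D3(BJ)/def2-SVP in the gas phase.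

Take the single points one functional after another. The first carries a barrier of 19.3 kcal/mol above the separated molecules, in electronic energy at B3LYP/6-31G(d)//B3LYP-D3(BJ)/def2-SVP in the gas phase. The second brings a barrier of 11.4 kcal/mol above the separated molecules, in electronic energy at PBE0-D3(BJ)/def2-SVP//B3LYP-D3(BJ)/def2-SVP in the gas phase. The third has a barrier of 16.7 kcal/mol above the separated molecules, in electronic energy at ωB97X-D/6-311+G(d,p)//B3LYP-D3(BJ)/def2-SVP in the gas phase. The fourth has a barrier of 21.1 kcal/mol above the separated molecules, in electronic energy at ωB97X-D/def2-TZVP//B3LYP-D3(BJ)/def2-SVP in the gas phase.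

Now look at the other end of the path, the product. The geometry's own level assigns the step a reaction energy that comes to -23.9 kcal/mol between the separate, relaxed molecules of the two sides, in electronic energy at B3LYP-D3(BJ)/def2-SVP in the gas phase. The first single point carries a reaction energy that comes to -16.1 kcal/mol between the separate, relaxed molecules of the two sides, in electronic energy at B3LYP/6-31G(d)//B3LYP-D3(BJ)/def2-SVP in the gas phase. The second brings a reaction energy that comes to -31.4 kcal/mol between the separate, relaxed molecules of the two sides, in electronic energy at PBE0-D3(BJ)/def2-SVP//B3LYP-D3(BJ)/def2-SVP in the gas phase. The third has a reaction energy that comes to -27.5 kcal/mol between the separate, relaxed molecules of the two sides, in electronic energy at ωB97X-D/6-311+G(d,p)//B3LYP-D3(BJ)/def2-SVP in the gas phase. The fourth has a reaction energy that comes to -22.5 kcal/mol between the separate, relaxed molecules of the two sides, in electronic energy at ωB97X-D/def2-TZVP//B3LYP-D3(BJ)/def2-SVP in the gas phase.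

Now set each barrier beside the one at the geometry's own level, in the same order. To begin with, from B3LYP-D3(BJ)/def2-SVP to B3LYP/6-31G(d)//B3LYP-D3(BJ)/def2-SVP the barrier, counted from the separated molecules, rises by 8.1 kcal/mol; both barriers are in electronic energy in the gas phase. Next, from B3LYP-D3(BJ)/def2-SVP to PBE0-D3(BJ)/def2-SVP//B3LYP-D3(BJ)/def2-SVP the barrier, counted from the separated molecules, moves by 0.2 kcal/mol: the two values count as about the same; both barriers are in electronic energy in the gas phase. For the third single point, from B3LYP-D3(BJ)/def2-SVP to ωB97X-D/6-311+G(d,p)//B3LYP-D3(BJ)/def2-SVP the barrier, counted from the separated molecules, rises by 5.5 kcal/mol; both barriers are in electronic energy in the gas phase. And for the fourth, from B3LYP-D3(BJ)/def2-SVP to ωB97X-D/def2-TZVP//B3LYP-D3(BJ)/def2-SVP the barrier, counted from the separated molecules, rises by 9.9 kcal/mol; both barriers are in electronic energy in the gas phase.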